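Which bonds change in the step `C[C:8]#[N+:5][O-:2].C[C:3](c1ncco1)=[O:7]>>C[C:8]1=[N:5][O:2][C@@:3](C)(c2ncco2)[O:7]1`, and how far is its reaction energy corrected, by the count of molecules on its two sides and then by its class?

On the left, the nitrile oxide `C[C:8]#[N+:5][O-:2]` carries a methyl group on its carbon C8, and the ketone `C[C:3](=[O:7])c1ncco1` carries a methyl group and an oxazole ring on its carbonyl carbon C3. That ring is joined to C3 through the ring carbon lying between the ring nitrogen and the ring oxygen. The step drawn here, read from left to right, is a 1,3-dipolar cycloaddition of a nitrile oxide to a carbonyl group. In the nitrile oxide, C8 is triple-bonded to N5, which bears a formal positive charge, and N5 is bonded to O2, which bears a formal negative charge. In the ketone, C3 is double-bonded to O7. On the right stands one molecule, `C[C:8]1=[N:5][O:2][C@@:3](C)(c2ncco2)[O:7]1`, with no formal charges. Two bonds are new: C8-O7 forms between the nitrile oxide carbon and the carbonyl oxygen, and O2-C3 forms between the nitrile oxide oxygen and the carbonyl carbon. No pair of bonded atoms comes apart. C8-N5, triple on the left, is a double bond on the right, and O7-C3 drops to a single bond. The atoms C8, N5, O2, C3 and O7 make up a five-membered ring in the product. There C3 is a stereocentre, drawn with one defined configuration.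

The level is B3LYP-D3(BJ)/def2-SVP in the gas phase, for geometries and harmonic frequencies too; the two reaction energies told here are taken between the separate, relaxed molecules of the two sides, as the product side's energy less the reactant side's; throughout this class two molecules become one; 298.15 K, every species an ideal gas at 1 atm; the entropy term means minus the temperature times the entropy of the product side less that of the reactant side, so lost entropy shows as a plus. This step's reaction energy is -29.8 kcal/mol in electronic energy and -13.7 kcal/mol in free energy: a correction of +16.1 kcal/mol. The entropy term alone comes to +14.0 kcal/mol: the product is one molecule where two moved and turned freely, and that motion is now vibration; the remaining +2.1 kcal/mol of the correction comes from zero-point energy and thermal enthalpy. Over all 30,148 computed steps in which two molecules become one, whatever their class, none larger than 28 non-hydrogen atoms, +18.1 kcal/mol is the median correction, and from +16.0 kcal/mol to +19.8 kcal/mol lie four in five; for a similar step of a class not counted here the rule by the count of molecules says: add 18.1 kcal/mol to its electronic reaction energy; margin 2.1 kcal/mol. That margin comes from the classes counted, most of them cycloadditions, and does not hold for every class: many steps that join two molecules add only about 15 kcal/mol. Within the class, over 75 counted steps, the correction has its median at +17.4 kcal/mol; +16.2 kcal/mol to +18.4 kcal/mol holds four of five; the step told here stands under that range. The class's own rule puts the reaction energy in free energy of a further step of the class at its electronic reaction energy plus 17.4 kcal/mol, margin 1.2 kcal/mol (how far that range reaches from its median: at least four in five of the counted steps stay within that margin); the two margins come from how far the corrections scatter; the error of the level itself is in neither. On this step, by the count of molecules alone, -29.8 kcal/mol plus 18.1 kcal/mol gives -11.7 kcal/mol, which lies 2.0 kcal/mol from the computed -13.7 kcal/mol: inside the count's margin of 2.1 kcal/mol. With the class's median instead, -29.8 kcal/mol plus 17.4 kcal/mol makes -12.4 kcal/mol, 1.3 kcal/mol away from the computed -13.7 kcal/mol, outside the class's margin of 1.2 kcal/mol; on this step the class's rule is the closer of the two. With the geometries unchanged, a better level, ωB97M-V/def2-TZVP, gives this step an electronic reaction energy of -38.2 kcal/mol.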